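How high is the barrier to turning the two aromatic rings of this molecule against each other? Good question; before any figure, let us look at what is drawn. `C[C@]12CCOC[C@@H]1[C@]1(COC(N)=N1)c1c(c[c:2]([F:6])[c:9](-[c:10]3[c:4]([F:3])ncc[cH:8]3)[cH:1]1)O2` Every figure I give you has one origin. OrbMol v2 (a neural network potential) yielded both energies and geometries.

Read the drawing from the left end. A methyl group sits on a quaternary carbon of a tetrahydropyran ring. That ring shares a bond with a second oxygen-bearing ring, and this second ring is fused in turn to a benzene ring. Beside the fusion stands a spiro carbon, which also belongs to an aminooxazoline ring. On the benzene ring, the oxygen of the fused ring sits para to C9, and the spiro carbon is attached to the atom next to C1. From C9 a single bond runs to C10 of a pyridine ring, where C4 lies between C10 and the ring nitrogen. That single bond, C10-C9, is the part that moves, and the start and the end share one drawing. No bond forms or breaks: this is a biaryl-type turn through the plane. The whole fused frame rides along with the benzene ring, while the pyridine ring turns as a unit. Next to the axis, C4 bears a fluorine, C8 bears a hydrogen, C2 bears a fluorine and C1 bears a hydrogen.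

The drawing leaves several things open. How far out of the plane do the rings stand at the minima, and how far at the top of the climb? Which atoms pass which, and how near do they come? Does the axis bond stretch, or an angle open? And do the two ends lie level?

Take the turn first. The twist about C10-C9 is about 45° at the start, 0° in the transition state and about 45° at the end. The torsion C4-C10-C9-C2 is -179° at the saddle point. Now the passing partners. In the flat form C4 lines up with C1, and C8 with C2. The passage with C4 facing C2 was not computed. On the computed route, two contacts deserve a look. On the edge where C4 faces C1, the closest contact at the transition state is F3···H1 at 1.98 Å. Where C8 passes C2, H8···F6 closes to 2.00 Å in the transition state. The frame around the axis comes next. At the transition state C10-C9 measures 1.49 Å; it is 1.48 Å at the start and 1.48 Å at the end. The angle C10-C9-C2 reads 124° at the saddle, against 122° at the start and 122° at the end. The potential was built to copy ωB97M-V in def2-TZVPD.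

Now to the energies you asked about. The scale is gas-phase electronic energy, from the first minimum. Your answer is a barrier of 4.7 kcal/mol. The path started from a single initial conformer. The last open question concerns the two ends. The end minus the start comes to 0.3 kcal/mol, and the two count as level.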